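`Fc1c(F)c(F)c([C:4]#[CH:5])c(F)c1F.C[B:7](C)[Cl:9]`

The alkyne carbon C4 carries a benzene ring with five fluorine atoms on it, and its neighbour C5 carries one hydrogen. In the other molecule, boron B7 carries two methyl groups and the chlorine Cl9. The step, as drawn, is `Fc1c(F)c(F)c([C:4]#[CH:5])c(F)c1F.C[B:7](C)[Cl:9]>>C[B:7](C)/[C:4](c1c(F)c(F)c(F)c(F)c1F)=[CH:5]\[Cl:9]`.

What has to change between the two sides? Two bonds form, C4-B7 and C5-Cl9, and one breaks, B7-Cl9. The link C4-C5 is drawn triple on the left and double on the right. The boron keeps its two methyl groups, C4 keeps its ring and C5 keeps its hydrogen. On the right, boron and the ring share C4, while chlorine and hydrogen share C5. As drawn, from left to right, this step is a haloboration of an alkyne, boron and the halogen adding to one side over four centres.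

Where do the structures of the path come from? The saddle point and the minima on both sides were optimised at B3LYP-D3(BJ)/def2-SVP in the gas phase. That is the geometry's own level, and each further level named below is a single point on those structures. For each level, the questions are the same. How high does the saddle point lie above the separated molecules? What energy lies between the two sides? And how far does the barrier stand from the one at the geometry's own level?

The geometry's own level comes first. Unless something else is named, an energy here is an electronic energy at B3LYP-D3(BJ)/def2-SVP in the gas phase and a barrier is counted from the separated molecules. For this saddle point, the calculation gives a barrier of 19.7 kcal/mol at B3LYP-D3(BJ)/def2-SVP in the gas phase, in electronic energy, above the separated molecules. The two sides come out with a reaction energy of -16.2 kcal/mol at B3LYP-D3(BJ)/def2-SVP in the gas phase, in electronic energy, between the separate, relaxed molecules of the two sides.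

What does M06-2X/6-31G(d) give, with its own functional and its own basis set? The saddle point now comes out with a barrier of 21.6 kcal/mol at M06-2X/6-31G(d)//B3LYP-D3(BJ)/def2-SVP in the gas phase, in electronic energy, above the separated molecules. Between the two sides lies a reaction energy of -16.0 kcal/mol at M06-2X/6-31G(d)//B3LYP-D3(BJ)/def2-SVP in the gas phase, in electronic energy, between the separate, relaxed molecules of the two sides. In electronic energy in the gas phase, the change from B3LYP-D3(BJ)/def2-SVP to M06-2X/6-31G(d)//B3LYP-D3(BJ)/def2-SVP raises the barrier, counted from the separated molecules, by 1.9 kcal/mol.

The next question concerns the basis set alone. The next level keeps the functional of the previous level and replaces its basis set. Its result for the saddle point is a barrier of 24.5 kcal/mol at M06-2X/def2-TZVP//B3LYP-D3(BJ)/def2-SVP in the gas phase, in electronic energy, above the separated molecules. For the two sides it yields a reaction energy of -11.2 kcal/mol at M06-2X/def2-TZVP//B3LYP-D3(BJ)/def2-SVP in the gas phase, in electronic energy, between the separate, relaxed molecules of the two sides. In electronic energy in the gas phase, the change from B3LYP-D3(BJ)/def2-SVP to M06-2X/def2-TZVP//B3LYP-D3(BJ)/def2-SVP raises the barrier, counted from the separated molecules, by 4.8 kcal/mol.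

One level remains, with another functional and another basis set. For the saddle point it yields a barrier of 23.8 kcal/mol at ωB97X-D/6-311+G(d,p)//B3LYP-D3(BJ)/def2-SVP in the gas phase, in electronic energy, above the separated molecules. The two sides stand at a reaction energy of -12.2 kcal/mol at ωB97X-D/6-311+G(d,p)//B3LYP-D3(BJ)/def2-SVP in the gas phase, in electronic energy, between the separate, relaxed molecules of the two sides. In electronic energy in the gas phase, the change from B3LYP-D3(BJ)/def2-SVP to ωB97X-D/6-311+G(d,p)//B3LYP-D3(BJ)/def2-SVP raises the barrier, counted from the separated molecules, by 4.1 kcal/mol.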